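The question is which bonds change in this step and how high its barrier is. Read from the structures, the step is `C[C@@:2]1(C(F)F)[CH:1]=[CH:4][O:9]1>>C/[C:2](C(F)F)=[CH:1]/[CH:4]=[O:9]`. As drawn, from left to right, this step is a four-electron ring opening of a 2H-oxete.

C2 carries a methyl group and a difluoromethyl group, and both stay on it through the step. The two fluorine atoms stand on the carbon of the difluoromethyl group, one bond beyond C2. The other two bonds of C2 go to O9 and C1. With four different substituents, C2 is a stereocentre in the reactant. C1 and C4 each bear one hydrogen and no other substituent. C1 is the neighbour of C2, and C4 is the neighbour of O9.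

The reactant is a four-membered ring of three carbons and one oxygen, with one carbon-carbon double bond inside the ring. Going round it, the atoms run C2, C1, C4, O9 and back to C2. The double bond is C4-C1, and the oxygen O9 links the saturated carbon C2 to the alkene carbon C4.

One bond breaks: O9-C2, and the ring is lost with it. C1-C2 rises to a double bond. O9-C4 rises to a double bond. C4-C1 drops to a single bond. No bond forms between atoms that were unbonded in the reactant.

The product is an open chain. C4 now bears a carbonyl oxygen and one hydrogen, an aldehyde group. C2 now bears its two groups on a double bond and is no longer a stereocentre. As drawn, the methyl group and C4 lie on opposite sides of the C1-C2 double bond.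

On geometries from B3LYP-D3(BJ)/def2-SVP throughout: electronic energies in the gas phase, with barriers from the reactant at its lowest located minimum. This step's barrier reads 24.8 kcal/mol at B3LYP-D3(BJ)/def2-SVP and 27.7 kcal/mol at ωB97M-V/def2-TZVP, a move by +2.9 kcal/mol. Its class, 206 steps computed alike, has a median of +3.3 kcal/mol for that change, with eight of ten from +2.5 kcal/mol to +4.7 kcal/mol: this step lies inside that span. The barrier at B3LYP-D3(BJ)/def2-SVP with the class's median added came within 1.4 kcal/mol of the barrier at ωB97M-V/def2-TZVP in eight of ten or more of these steps: allow for as much on a next step of the class. On this step itself 24.8 kcal/mol with the median added gives 28.1 kcal/mol, 0.4 kcal/mol from the 27.7 kcal/mol at ωB97M-V/def2-TZVP: within that allowance.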